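`C[C:8]([CH:4]=[CH2:6])=[CH2:9].O=C[C:2](Br)=[CH2:3]`

In both reactions the same alkene, `[CH2:3]=[C:2](Br)C=O`, adds across the same four-carbon chain of a diene, running C6, C4, C8, C9. C6-C3 and C9-C2 form, and a new ring of six atoms closes. C4-C8 rises to a double bond, while C6-C4, C8-C9 and C3-C2 drop to single bonds. In each case the reacting atoms form a ring of six atoms at the transition state, with an endo shape and with the aldehyde's carbonyl group s-cis to the C3-C2 double bond.

One group differs, the one on C8: the methyl member starts from `[CH2:6]=[CH:4][C:8](=[CH2:9])C`, the bromo member from `[CH2:6]=[CH:4][C:8](=[CH2:9])Br`. C8 gains no new bond of its own. It stands directly beside C9, one end of the new C9-C2 bond, and two bonds away from C6, one end of the new C6-C3 bond. What does this exchange do to the barrier? Does it reach the adjacent bond, the remote one, or both?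

Barriers are counted from the separated molecules; unless something else is named they are given in electronic energy, in the gas phase, at ωB97M-V/def2-TZVP//B3LYP-D3(BJ)/def2-SVP. In the calculation, going from the methyl member to the bromo member raises the barrier in electronic energy above the separated molecules at ωB97M-V/def2-TZVP//B3LYP-D3(BJ)/def2-SVP in the gas phase by 1.4 kcal/mol, from 15.1 kcal/mol to 16.5 kcal/mol.

Now the transition states. By bond order is meant the Wiberg bond order in the IAO basis, at B3LYP-D3(BJ)/def2-SVP. The bond to look at now is C9-C2, with its end C9 bonded to the atom that carries the group. C9-C2 at the transition state of the bromo member, 2.62 Å, is shorter than that bond at the transition state of the methyl member, 2.70 Å. How do the two members compare at the remote bond, and in the progress of each new bond? The two members are about the same in the C6-C3 distance, the share of its change in bond order that C6-C3 has made and the share of its change in bond order that C9-C2 has made, all at the transition state. The optimised structures have 2.00 Å for C6-C3 and 2.70 Å for C9-C2 at the transition state of the methyl member and 2.03 Å for C6-C3 and 2.62 Å for C9-C2 at the transition state of the bromo member.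

Which of the two new bonds has come further within each member? At the transition state of the methyl member, C6-C3 is further along than C9-C2, and at the transition state of the bromo member, C9-C2 is less advanced than C6-C3. As for the position along the path, the transition state is early in both members.

Where does the step end? The reaction energy in electronic energy between the separate, relaxed molecules of the two sides at ωB97M-V/def2-TZVP//B3LYP-D3(BJ)/def2-SVP in the gas phase for the methyl member, -49.7 kcal/mol, and that for the bromo member, -49.9 kcal/mol, are about the same.

The method used for the geometries gives its own pair of barriers: the barrier in electronic energy above the separated molecules at B3LYP-D3(BJ)/def2-SVP in the gas phase for the bromo member, 8.9 kcal/mol, is higher than that for the methyl member, 6.9 kcal/mol.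

Does the C9-C2 distance at the transition state go along with the barrier in this pair?

In this pair the lower barrier in electronic energy above the separated molecules at ωB97M-V/def2-TZVP//B3LYP-D3(BJ)/def2-SVP in the gas phase goes with the longer C9-C2 distance at the transition state.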